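The question is in which two orientations `C=C[C:7]#[N+:2][O-:5]` can add to `[CH2:8]=[CH:1]COC`, and what the calculation says about the two paths that result.

Two bonds have to form, one at C7 and one at O5, and no bond breaks. C7-N2 drops to a double bond and C1-C8 drops to a single bond. In `C=C[C:7]#[N+:2][O-:5]`, C7 carries the vinyl group, N2 stands between C7 and O5, and O5 bears the formal negative charge as drawn. In `[CH2:8]=[CH:1]COC`, C1 is the alkene carbon that carries the methoxymethyl group and C8 is the methylene end. The fork lies in the pairing: each of the atoms C7 and O5 can go to either end of C1-C8.

The substituted carbon at oxygen path joins C7 to C8 and O5 to C1: `C=C[C:7]#[N+:2][O-:5].COC[CH:1]=[CH2:8]>>C=C[C:7]1=[N:2][O:5][C@H:1](COC)[CH2:8]1`. Its product, `C=C[C:7]1=[N:2][O:5][C@H:1](COC)[CH2:8]1`, has the methoxymethyl group on the ring carbon next to O5. The substituted carbon at carbon path joins C7 to C1 and O5 to C8: `C=C[C:7]#[N+:2][O-:5].COC[CH:1]=[CH2:8]>>C=C[C:7]1=[N:2][O:5][CH2:8][C@@H:1]1COC`. Its product, `C=C[C:7]1=[N:2][O:5][CH2:8][C@@H:1]1COC`, has that group on the ring carbon next to C7. Each product holds a ring of five atoms, made of C7, N2, O5 and the two alkene carbons, and in each C1 ends up as a stereocentre. The vinyl group and the ether oxygen of the methoxymethyl group stand outside the list of changing bonds on both paths. The two paths use the same atoms and differ in the pairing alone.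

By bond order is meant the Wiberg bond order in the IAO basis, at B3LYP-D3(BJ)/def2-SVP. Three questions are open. What distances do the forming bonds show at each transition state, and how far have they come? How high is each barrier? What differs between the two transition states?

Start with the substituted carbon at oxygen path. At its transition state C7, N2, O5, C1 and C8 form a ring of five atoms. The optimised structure has 2.18 Å for C7-C8 and 2.41 Å for O5-C1 at the transition state of the substituted carbon at oxygen path. How far have these two bonds come? The two forming bonds have made 26% of their change in bond order on average.

Now the substituted carbon at carbon path, where the pairs are exchanged: C7 meets C1 and O5 meets C8. The same five atoms form a ring of five atoms at its transition state. Here the computed structure has 2.22 Å for C7-C1 and 2.28 Å for O5-C8 at the transition state of the substituted carbon at carbon path. As for the progress of these bonds, the two forming bonds have made 29% of their change in bond order on average.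

Both paths start from the same two molecules, and the energies can now be set beside each other. For all of them, the level is ωB97M-V/def2-TZVP//B3LYP-D3(BJ)/def2-SVP in the gas phase and the energies are given in electronic energy, unless something else is named; a barrier is counted from the separated molecules. Set side by side, the barrier in electronic energy above the separated molecules at ωB97M-V/def2-TZVP//B3LYP-D3(BJ)/def2-SVP in the gas phase on the substituted carbon at carbon path, 13.9 kcal/mol, and that on the substituted carbon at oxygen path, 13.0 kcal/mol, are about the same. How far apart do the two lie? The barrier in electronic energy above the separated molecules at ωB97M-V/def2-TZVP//B3LYP-D3(BJ)/def2-SVP in the gas phase of the substituted carbon at oxygen path and that of the substituted carbon at carbon path lie 0.9 kcal/mol apart, which counts as about the same. Does the calculation single out one path? The substituted carbon at oxygen path and the substituted carbon at carbon path lie too close to name a winner.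

What differs between the two transition states? Next comes the synchronicity of each structure: the synchronicity at the transition state of the substituted carbon at oxygen path, 0.82, is smaller than that at the transition state of the substituted carbon at carbon path, 0.91. And where do the two structures stand on their paths? The transition state is early in both paths.

The products come next, with their two different ring positions of the methoxymethyl group. The reaction energy in electronic energy between the separate, relaxed molecules of the two sides at ωB97M-V/def2-TZVP//B3LYP-D3(BJ)/def2-SVP in the gas phase on the substituted carbon at oxygen path, -53.3 kcal/mol, is lower than that on the substituted carbon at carbon path, -51.2 kcal/mol.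

One comparison remains, the barriers at the level used for the geometries: the barrier in electronic energy above the separated molecules at B3LYP-D3(BJ)/def2-SVP in the gas phase on the substituted carbon at carbon path, 9.0 kcal/mol, is higher than that on the substituted carbon at oxygen path, 7.8 kcal/mol.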